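In `COC(=O)[C@:4]12[C@H](C)[C@@H](C(F)(F)F)[C@H:1]([CH:7]=[CH:5]1)[O:9][C:8]2=O>>COC(=O)[C:4]1=[CH:5][CH:7]=[CH:1][C@H](C(F)(F)F)[C@H]1C.O=[C:8]=[O:9]`, C4 carries the methyl ester group and is bonded to C5, to the carbonyl carbon C8 and to a ring carbon that bears a methyl group. C1 carries one hydrogen and is bonded to C7, to the ring oxygen O9 and to a ring carbon that bears the trifluoromethyl group. The methyl-bearing and trifluoromethyl-bearing carbons are bonded to each other and link C4 to C1 through two atoms. C5 and C7 share the drawn double bond C5-C7, and C8 is bonded to O9 and bears a carbonyl oxygen. In the reaction, C4-C8 breaks and C1-O9 breaks, which releases C8 with its two oxygens as carbon dioxide. O9-C8 rises to a double bond in that molecule. In the remaining framework, C5-C7 drops to a single bond, while C4-C5 rises to a double bond and C7-C1 rises to a double bond. C4 is now a doubly bonded ring carbon bearing the ester group, and C1 is a doubly bonded ring carbon bearing its hydrogen. The larger product is a six-membered carbon ring with two double bonds.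

Of this reaction's class 42 reactions are computed by us and summarised on a card (the numbers of one class's reactions, counted together); each is, as drawn, a retro-Diels-Alder loss of carbon dioxide from the bicyclic adduct of a 2-pyrone and an alkene; these reactions all start from the adduct of a 2-pyrone and an (E)-1,2-disubstituted alkene. The level is ωB97M-V/def2-TZVP//B3LYP-D3(BJ)/def2-SVP in the gas phase, the energies are electronic, and a barrier counts from the minimum at the reactant end of the path. The card's barriers have a median of 38.3 kcal/mol; eight of ten lie between 35.5 kcal/mol and 39.2 kcal/mol. Tried on its own members, each left out in turn, the median of the others misses the calculated barrier by 1.2 kcal/mol on the mean; 76% of these estimates lie within two kcal/mol. The other members' median gives this reaction 38.3 kcal/mol. Computed, this reaction's barrier comes to 38.7 kcal/mol. Among the card's barriers this one lies inside the span that holds eight of ten. The estimate missed by 0.4 kcal/mol, too low; that is smaller than the card's mean error of 1.2 kcal/mol. At the saddle point, for C4-C8 the card's middle eight tenths run from 1.77 Å to 1.89 Å, the card's estimate is 1.79 Å, the calculated length 1.90 Å; for C1-O9 the card's middle eight tenths run from 2.08 Å to 2.22 Å, the card's estimate is 2.18 Å, the calculated length 2.08 Å.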